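`N[CH2:6][OH:8].C[C:7]#[N:1]`

Six atoms make up the ring in which everything happens at the saddle point: C6, H6, C7, N1, H8 and O8. Written out with its labels, the step is `N[CH2:6][OH:8].C[C:7]#[N:1]>>N[CH:6]=[O:8].C/[CH:7]=[N:1]/[H]`. One partner is the amino alcohol `N[CH2:6][OH:8]`, whose carbon C6 carries the hydrogen H6 and the hydroxyl oxygen O8, which in turn holds H8. The other partner is the nitrile `C[C:7]#[N:1]`, with its triple bond between C7 and N1.

Reading the drawn structures, two hydrogens change hands in the same step. C6-H6 breaks and H6-C7 forms, which puts a hydrogen on the nitrile carbon. O8-H8 breaks and H8-N1 forms, which puts the other hydrogen on the nitrogen. What the amino alcohol leaves is the amide `N[CH:6]=[O:8]`, where C6-O8 rises to a double bond. The nitrile ends as the imine `[H]/N=C/C`, where C7-N1 drops to a double bond.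

A word on how the energies are to be read: unless something else is named, an energy here is an electronic energy at B3LYP-D3(BJ)/def2-SVP in the gas phase, and a barrier is counted from the separated molecules. The saddle point and the minima on both sides were optimised at B3LYP-D3(BJ)/def2-SVP, and the other levels are single points on those structures.

How high is the climb into that ring, and how much does the answer move when the level is changed? Which way does each change of level push it?

The shifts come ahead of the barriers. Inside the geometry's own level, the calculation finds that at B3LYP-D3(BJ)/def2-SVP, in electronic energy, the D3(BJ) dispersion term lowers the barrier, counted from the separated molecules, by 3.5 kcal/mol. Going on to the next level by name, the calculation finds that in electronic energy in the gas phase, the change from B3LYP-D3(BJ)/def2-SVP to M06-2X/def2-TZVP//B3LYP-D3(BJ)/def2-SVP raises the barrier, counted from the separated molecules, by 11.7 kcal/mol. For the remaining level, the calculation finds that in electronic energy in the gas phase, the change from B3LYP-D3(BJ)/def2-SVP to ωB97M-V/def2-TZVP//B3LYP-D3(BJ)/def2-SVP raises the barrier, counted from the separated molecules, by 11.7 kcal/mol.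

Now the barriers themselves, level by level: the calculation finds that, keeping the structures of the saddle point and of the minima on both sides as B3LYP-D3(BJ)/def2-SVP gave them, the barrier in electronic energy above the separated molecules in the gas phase is 25.7 kcal/mol at B3LYP-D3(BJ)/def2-SVP, 29.2 kcal/mol at B3LYP/def2-SVP, 37.4 kcal/mol at M06-2X/def2-TZVP and 37.4 kcal/mol at ωB97M-V/def2-TZVP.

What does the exchange of the two hydrogens return once the products have separated? At the geometry's own level the calculation gives a -12.1 kcal/mol reaction energy in electronic energy between the separate, relaxed molecules of the two sides at B3LYP-D3(BJ)/def2-SVP in the gas phase. With the dispersion term left off it gives a -11.9 kcal/mol reaction energy in electronic energy between the separate, relaxed molecules of the two sides at B3LYP/def2-SVP//B3LYP-D3(BJ)/def2-SVP in the gas phase. The next level gives a -4.7 kcal/mol reaction energy in electronic energy between the separate, relaxed molecules of the two sides at M06-2X/def2-TZVP//B3LYP-D3(BJ)/def2-SVP in the gas phase. The remaining level gives a -7.2 kcal/mol reaction energy in electronic energy between the separate, relaxed molecules of the two sides at ωB97M-V/def2-TZVP//B3LYP-D3(BJ)/def2-SVP in the gas phase.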